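`[F:3][C:5][F:1].CC(C)(c1ccc(Br)cc1)[C:8]#[CH:9]`

Between C5, C8 and C9, which bonds have to be made and which have to be broken in `[F:3][C:5][F:1].CC(C)(c1ccc(Br)cc1)[C:8]#[CH:9]>>CC(C)(c1ccc(Br)cc1)[C:8]1=[CH:9][C@:5]1([F:3])[F:1]`?

The step drawn here, read from left to right, is an addition of a singlet carbene to an alkyne (a cyclopropene forms).

What are the two partners? The carbene is `[F:3][C:5][F:1]`: a single carbon, C5, whose only substituents are the two fluorine atoms F3 and F1. As drawn, C5 holds just these two bonds. The alkyne is `CC(C)(c1ccc(Br)cc1)[C:8]#[CH:9]`, and its triple bond joins C8 and C9.

What has to change between these atoms? C5-C9 forms. C5-C8 forms in the same step, so C5 ends up joined to both carbons of the former alkyne. C9-C8 drops to a double bond. The drawing shows no bond that breaks outright: the two carbons of the alkyne stay joined to each other, and both fluorine atoms stay on C5.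

What does the product look like? It is `CC(C)(c1ccc(Br)cc1)[C:8]1=[CH:9][C@:5]1([F:3])[F:1]`, and it holds a three-membered ring. The members of that ring are C5, C8 and C9. The double bond between C8 and C9 lies inside the ring, and C5 is its third corner, with F3 and F1 still attached.

What does each reacting atom carry? C9 carries one hydrogen, on both sides of the arrow, so the alkyne is a terminal one. C8 carries a carbon that has no hydrogen on it: this neighbour bears two methyl groups and a six-membered benzene ring. That ring has a bromine atom para to the point where the neighbouring carbon is attached. C5 carries the two fluorine atoms and nothing else.

Which parts stay out of the change? The two methyl groups, the benzene ring and the bromine atom pass from the alkyne into the product as they were drawn. The new ring therefore has a hydrogen on C9, the substituted carbon on C8, and two fluorine atoms on C5.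

At B3LYP-D3(BJ)/def2-SVP in the gas phase: electronic energies, counted from the complex of the two partners; a bond's progress is the share made of its change in Wiberg bond order between the path's two ends. 8.6 kcal/mol up to the saddle point, -54.0 kcal/mol from end to end of the path. The saddle point has C5-C9 at 2.53 Å (bond order 0.35) and C5-C8 at 1.96 Å (bond order 0.41).

The 83 steps of its class, computed alike, have a median of 25% for how far the two forming bonds have come at the saddle point, and eight of ten lie between 19% and 36%; here it is 36% on the mean: this step lies at the upper edge of that span, within a point of its end. Up to a reaction energy of -66.5 kcal/mol, their median, these steps make up the more downhill half, with saddle points at a median of 25%; the other half at 28%: in this class the bonds have come less far at the saddle points of the more downhill steps; this step is of the less downhill half. Three classes computed alike, in the order of their median reaction energies, each with that median and with the median of how far the bonds have come at its saddle points: this step's class, 83 steps: -66.5 kcal/mol, 25%; a 1,3-dipolar cycloaddition of an azide to an alkene, 468 steps: -20.4 kcal/mol, 35%; a sulfoxide syn elimination, 34 steps: +1.1 kcal/mol, 50%. On a next step of this step's class allow for 11 points to either side of the class's median: eight of ten or more of its steps lie within that; less far the more downhill that next step is. On the same geometries the more reliable ωB97M-V/def2-TZVP gives this step a barrier of 14.1 kcal/mol and a reaction energy of -47.9 kcal/mol. At ωB97M-V/def2-TZVP the median reaction energy for this step's class would be about -62 kcal/mol in place of -66.5 kcal/mol. At ωB97M-V/def2-TZVP the median reaction energy for the sulfoxide syn elimination would be about +10 kcal/mol in place of +1.1 kcal/mol.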